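`C/[N+:4]([CH2-:2])=[CH:5]/C.N#CC[CH:1]=[CH2:6]>>C[N:4]1[CH2:2][C@@H:1](CC#N)[CH2:6][C@@H:5]1C`

`C[N+:4](=[CH2:5])[CH2-:2].N#CC[CH:1]=[CH2:6]>>C[N:4]1[CH2:5][CH2:6][C@@H:1](CC#N)[CH2:2]1`

The pair shown is made of two reactions of a single class: each time, from left to right as drawn, a 1,3-dipolar cycloaddition of an azomethine ylide to an alkene.

One swap separates the two: C5 of the ylide carries a methyl group in the methyl member and a hydrogen in that place in the hydrogen member. Left-hand side, each time: two molecules. One is the azomethine ylide, with N4 double-bonded to C5, a formal positive charge on N4 and a formal negative charge on C2, a methylene end. The other is the same alkene in both reactions, its double bond between C1 and C6 and a cyanomethyl group on C1. Right-hand side, each time: one neutral molecule, a five-membered ring running N4, C2, C1, C6, C5. Two bonds are new in it: C5-C6 and C2-C1. No atom pair is left unbonded, but C5-N4 drops to a single bond, and C6-C1 drops to a single bond. Note to self: the changed group sits directly on C5, an atom whose bonds change, on both sides. On the left, C5 of the methyl member holds the methyl group, one hydrogen and the double bond to N4, while C5 of the hydrogen member is a methylene end. On the right, C5 is a ring carbon bonded to N4 and C6, bearing the methyl group in the methyl member and two hydrogens in the hydrogen member.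

Reactants and products keep the structures optimised at B3LYP-D3(BJ)/def2-SVP, at whichever level their energy is computed; which member has the lower, that is the more negative, reaction energy is said only for differences above 1.0 kcal/mol; for both members the reaction energy is taken between the separate, relaxed molecules of the two sides, right-hand side less left-hand side; what is compared throughout is the electronic reaction energy in the gas phase.

The reaction energies at B3LYP-D3(BJ)/def2-SVP are -68.6 kcal/mol (the methyl member) and -71.7 kcal/mol (the hydrogen member), so that the hydrogen member lies 3.1 kcal/mol lower.

Taken at ωB97M-V/def2-TZVP, the reaction energy is -73.2 kcal/mol in the methyl member's case and -75.8 kcal/mol in the hydrogen member's: a difference of 2.6 kcal/mol, and the hydrogen member lies lower.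

Subtracting the methyl member's reaction energy from the hydrogen member's gives the energy of a formal exchange: the hydrogen member's reaction forwards, the methyl member's backwards.

Putting ωB97M-V/def2-TZVP in place of B3LYP-D3(BJ)/def2-SVP shifts the methyl member's reaction energy by -4.6 kcal/mol and the hydrogen member's by -4.1 kcal/mol: the difference goes from -3.1 kcal/mol to -2.6 kcal/mol, a change of 0.5 kcal/mol.

The count for this class covers 603 pairs built from 487 reactions: signs aside, the median is 6.5 kcal/mol for a reaction energy's shift and 0.8 kcal/mol for a difference's change, and 1.4 kcal/mol bounds the change in eight pairs out of ten; a lower member can be named at B3LYP-D3(BJ)/def2-SVP in 488 pairs: at ωB97M-V/def2-TZVP the same member is lower in 442, the other in 2, and the call is too close in 44; this pair was itself counted for the class.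

If a further pair from the class is to be judged, take the difference at ωB97M-V/def2-TZVP to be its value at B3LYP-D3(BJ)/def2-SVP: within 1.4 kcal/mol of that value eight times out of ten; the lower member stays the lower in 442 of 488 pairs that can be ranked; single reaction energies are shifted at least twice as much, 6.5 kcal/mol against 0.8 kcal/mol in the median; the accuracy of either level is not what these counts test.

Carried over unchanged, this pair's difference would be off by 0.5 kcal/mol, within the 1.4 kcal/mol allowed; and the hydrogen member keeps the lower reaction energy from B3LYP-D3(BJ)/def2-SVP to ωB97M-V/def2-TZVP.

How often such an estimate holds was counted on some computed cases of the class; for further cases it may hold less often.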